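What can be trusted before any calculation is the drawing, so start there: `N#CC[N:9]=[N+:3]=[N-:8].C[C:2]#[C:5]C1CCC1>>C[c:2]1[n:9](CC#N)[n:3][n:8][c:5]1C1CCC1`. In `N#CC[N:9]=[N+:3]=[N-:8]`, N9 carries a methylene group, and that methylene carries the cyano group; N3 stands in the middle of the nitrogen chain and N8 at its end, with nothing attached. In `C[C:2]#[C:5]C1CCC1`, C2 carries a methyl group and C5 carries a cyclobutyl group. Two bonds have to form: N9-C2 and N8-C5. The product has a five-membered ring of three nitrogens and two carbons. The step drawn here, read from left to right, is a 1,3-dipolar cycloaddition of an azide to an alkyne.

What has to be known next? How high is the barrier of this step, and how many different numbers can honestly be quoted for one saddle point? A barrier of what, and counted from where? What follows is electronic energy at ωB97M-V/def2-TZVP on geometries from B3LYP-D3(BJ)/def2-SVP in the gas phase, with each barrier counted from the separated molecules, wherever nothing else is named. On that footing the calculation finds a 19.4 kcal/mol barrier above the separated molecules, in electronic energy at ωB97M-V/def2-TZVP//B3LYP-D3(BJ)/def2-SVP in the gas phase.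

That is the bare figure, and a sceptic asks what happens when the vibrations enter. With zero-point energy, the step has a 20.1 kcal/mol barrier above the separated molecules, in electronic energy with zero-point energy at ωB97M-V/def2-TZVP//B3LYP-D3(BJ)/def2-SVP in the gas phase. Enthalpy is the next kind to check, and it brings a 19.7 kcal/mol barrier above the separated molecules, in enthalpy at ωB97M-V/def2-TZVP//B3LYP-D3(BJ)/def2-SVP in the gas phase. And free energy? The same saddle point carries a 32.8 kcal/mol barrier above the separated molecules, in free energy (harmonic, 1 atm) at ωB97M-V/def2-TZVP//B3LYP-D3(BJ)/def2-SVP in the gas phase. The comparison can also be made on the geometry's own level: at B3LYP-D3(BJ)/def2-SVP in the gas phase, free energy (harmonic, 1 atm) in place of electronic energy raises the barrier, counted from the separated molecules, by 13.4 kcal/mol.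

Free energy leaves two further choices open, and each needs checking. The treatment of low modes after Grimme gives each vibration an entropy between that of a harmonic oscillator and that of a free rotor, nearer the rotor the softer the vibration, while zero-point energy and enthalpy stay harmonic. With this treatment the step shows a 33.6 kcal/mol barrier above the separated molecules, in free energy (low modes after Grimme, 1 atm) at ωB97M-V/def2-TZVP//B3LYP-D3(BJ)/def2-SVP in the gas phase. What does the standard state do? The harmonic treatment then yields a 30.9 kcal/mol barrier above the separated molecules, in free energy (harmonic, 1 M) at ωB97M-V/def2-TZVP//B3LYP-D3(BJ)/def2-SVP in the gas phase. The treatment after Grimme, on the same standard state, yields a 31.7 kcal/mol barrier above the separated molecules, in free energy (low modes after Grimme, 1 M) at ωB97M-V/def2-TZVP//B3LYP-D3(BJ)/def2-SVP in the gas phase.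

One question remains about the barrier: how much of the figure belongs to the chosen level? The fair test changes the level and keeps the structures. With the saddle point and the minima on both sides kept as optimised at B3LYP-D3(BJ)/def2-SVP, the barrier in electronic energy above the separated molecules in the gas phase comes to 13.6 kcal/mol at B3LYP-D3(BJ)/def2-SVP, 16.9 kcal/mol at PBE0-D3(BJ)/def2-TZVP, 21.5 kcal/mol at ωB97X-D/def2-TZVP and 19.4 kcal/mol at ωB97M-V/def2-TZVP. Measured against the geometry's own level, going from B3LYP-D3(BJ)/def2-SVP to PBE0-D3(BJ)/def2-TZVP//B3LYP-D3(BJ)/def2-SVP, in electronic energy in the gas phase, raises the barrier, counted from the separated molecules, by 3.3 kcal/mol. The other comparison runs on the same structures: going from B3LYP-D3(BJ)/def2-SVP to ωB97X-D/def2-TZVP//B3LYP-D3(BJ)/def2-SVP, in electronic energy in the gas phase, raises the barrier, counted from the separated molecules, by 7.9 kcal/mol.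

Where does the step lead? The path has a reaction energy of -68.6 kcal/mol between the minima at the two ends of the path, in electronic energy at B3LYP-D3(BJ)/def2-SVP in the gas phase. It also has a reaction energy of -70.0 kcal/mol between the minima at the two ends of the path, in electronic energy at ωB97M-V/def2-TZVP//B3LYP-D3(BJ)/def2-SVP in the gas phase.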